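`C[C:5](C)=[CH:7][CH2:9][O:4][CH:6]=[CH2:8]`

The ring of atoms in which the bonds change has six members at the saddle point, C5, C7, C9, O4, C6 and C8, and the shape of a chair, in the step `C[C:5](C)=[CH:7][CH2:9][O:4][CH:6]=[CH2:8]>>C[C:5](C)([CH2:8][CH:6]=[O:4])[CH:7]=[CH2:9]`. The reactant, `[CH2:8]=[CH:6][O:4][CH2:9][CH:7]=[C:5](C)C`, is an ether. On one side O4 carries a vinyl group, made of C6 and its terminal methylene C8. On the other side it carries an allylic chain that runs from the methylene C9 through C7 to C5, and C7-C5 is the double bond of that chain. The product, `[CH2:9]=[CH:7][C:5](C)(C)[CH2:8][CH:6]=[O:4]`, is an aldehyde. Its carbonyl carbon C6 bears O4 and one hydrogen and is joined through the methylene C8 to C5, a quaternary carbon that also bears two methyl groups and a vinyl group made of C7 and C9. Reactant and product are isomers: each contains seven carbon atoms and one oxygen atom.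

The step drawn here, read from left to right, is a Claisen-type [3,3]-sigmatropic rearrangement of an allyl vinyl or allyl aryl ether, sulfide or amine.

Reading the two structures atom by atom gives the changes. The bond C8-C5 forms, joining the terminal methylene of the vinyl group to the dimethyl-substituted end of the allylic chain. The bond O4-C9 breaks, which removes the allylic chain from the oxygen. One bond therefore forms and one breaks, and a carbon-oxygen single bond gives way to a carbon-carbon single bond. The other four bonds among the six atoms change their order. C6-O4 rises to a double bond, the carbonyl group of the aldehyde. C9-C7 rises to a double bond, the new vinyl group. C8-C6 drops to a single bond, and C7-C5 drops to a single bond.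

The groups at the reacting atoms are few. C5 carries the two methyl groups, and both stay on it from reactant to product. C7 and C6 each carry one hydrogen, while C9 and C8 each carry two. O4 has no substituent beyond its two carbon neighbours, and the reactant contains no other heteroatom. The new bond C8-C5 thus joins an unsubstituted methylene carbon to a carbon bearing two methyl groups.

At B3LYP-D3(BJ)/def2-SVP in the gas phase: electronic energies, counted from the minimum at the reactant end of the path; a bond's progress is the share made of its change in Wiberg bond order between the path's two ends. 26.7 kcal/mol is the barrier, -13.2 kcal/mol the reaction energy. The saddle point in numbers: C8-C5 2.40 Å (bond order 0.28) and O4-C9 1.98 Å (bond order 0.39). 44%: so far, on the mean, the two forming and breaking bonds have come at the saddle point; over 2,117 steps of the class, computed alike, the median is 44%, and the middle eight tenths run from 37% to 54%: this step lies inside that span. These steps split at their median reaction energy, -16.3 kcal/mol: the more downhill half has its saddle points at a median of 41%, the other half at 46%: in this class the bonds have come less far at the saddle points of the more downhill steps; this step is of the less downhill half. Beside two other classes computed alike, from the most downhill on, each with its median reaction energy and the median of how far the bonds have come at its saddle points: 120 steps of the kind an epoxidation of an alkene by a peracid (the Prilezhaev reaction): -52.6 kcal/mol, 28%; this step's own class, 2,117 steps: -16.3 kcal/mol, 44%; 284 steps of the kind a four-electron ring opening of a 1-azetine: -6.2 kcal/mol, 46%.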